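`Br[C:5]([CH:7]=[CH2:9])=[CH2:4].FC[CH:1]=[O:6]`

We have two bonds to make here, C4-C1 and C9-O6, and the board shows them in `Br[C:5]([CH:7]=[CH2:9])=[CH2:4].FC[CH:1]=[O:6]>>FC[C@@H:1]1[CH2:4][C:5](Br)=[CH:7][CH2:9][O:6]1`. C1-O6 drops to a single bond, C4-C5 and C7-C9 each drop to a single bond, and C5-C7 rises to a double bond. As drawn, from left to right, this step is a hetero-Diels-Alder reaction of a diene with a heterodienophile. The bromine stays on C5 and the fluoromethyl group stays on C1, and the drawn product carries a ring of six atoms: C1, C4, C5, C7, C9 and O6. At the transition state the reacting atoms form a ring of six atoms, in the exo shape.

How high is that saddle point? When we say "the barrier", which number do we mean? And what happens to that number as we move from one kind of energy to the next, and then from one standard state to another?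

We need a convention for the board: unless something else is named, an energy here is an electronic energy at ωB97M-V/def2-TZVP on geometries from B3LYP-D3(BJ)/def2-SVP in the gas phase and a barrier is counted from the separated molecules. On that convention the calculation gives a barrier of 23.0 kcal/mol in electronic energy above the separated molecules at ωB97M-V/def2-TZVP//B3LYP-D3(BJ)/def2-SVP in the gas phase. What does zero-point energy do to it? We write down a barrier of 25.4 kcal/mol in electronic energy with zero-point energy above the separated molecules at ωB97M-V/def2-TZVP//B3LYP-D3(BJ)/def2-SVP in the gas phase. Enthalpy is our next stop, and there the step carries a barrier of 24.4 kcal/mol in enthalpy above the separated molecules at ωB97M-V/def2-TZVP//B3LYP-D3(BJ)/def2-SVP in the gas phase.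

Free energy comes next, and we note a barrier of 38.3 kcal/mol in free energy (harmonic, 1 atm) above the separated molecules at ωB97M-V/def2-TZVP//B3LYP-D3(BJ)/def2-SVP in the gas phase. Seen as a shift, the barrier, counted from the separated molecules, rises by 15.3 kcal/mol when free energy (harmonic, 1 atm) takes the place of electronic energy at B3LYP-D3(BJ)/def2-SVP in the gas phase. How do the low modes enter? The step then has a barrier of 38.8 kcal/mol in free energy (low modes after Grimme, 1 atm) above the separated molecules at ωB97M-V/def2-TZVP//B3LYP-D3(BJ)/def2-SVP in the gas phase.

A free energy refers to a standard state, the fixed pressure or concentration at which each species is taken to be present, and for dissolved species that reference is a fixed concentration. Under that reference we write a barrier of 36.4 kcal/mol in free energy (harmonic, 1 M) above the separated molecules at ωB97M-V/def2-TZVP//B3LYP-D3(BJ)/def2-SVP in the gas phase. The low-mode treatment there carries a barrier of 36.9 kcal/mol in free energy (low modes after Grimme, 1 M) above the separated molecules at ωB97M-V/def2-TZVP//B3LYP-D3(BJ)/def2-SVP in the gas phase.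

The step ends with a reaction energy that comes to -27.8 kcal/mol in electronic energy between the minima at the two ends of the path at B3LYP-D3(BJ)/def2-SVP in the gas phase. It also has a reaction energy that comes to -29.2 kcal/mol in electronic energy between the minima at the two ends of the path at ωB97M-V/def2-TZVP//B3LYP-D3(BJ)/def2-SVP in the gas phase.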